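`C[C:8]1=[CH:4]C[CH:5]=[CH:7]1.c1coc(C[CH:9]=[O:6])n1`

The ring in which the bonds change has six atoms, C4, C8, C7, C5, C9 and O6, and it belongs to the endo transition state of the step `C[C:8]1=[CH:4]C[CH:5]=[CH:7]1.c1coc(C[CH:9]=[O:6])n1>>C[C:8]1=[CH:7][C@@H:5]2C[C@H:4]1[O:6][C@@H:9]2Cc1ncco1`. The step drawn here, read from left to right, is a hetero-Diels-Alder reaction of a diene with a heterodienophile. The diene is a five-membered ring with a methyl group on C8, and a methylene carbon links its two ends, C4 and C5. In the aldehyde, C9 carries the methylene group that leads to the oxazole ring, and O6 is double-bonded to C9. Reading across the arrow, two bonds form: C5-C9 and C4-O6. C9-O6 drops to a single bond. In the diene, C8-C4 and C5-C7 each drop to a single bond, and C7-C8 rises to a double bond. The methylene carbon ends up as a bridge between C4 and C5.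

How high is the saddle point of this step, and above what? Does its height stay the same from one level of theory to the next? What follows is electronic energy at ωB97M-V/def2-TZVP on geometries from B3LYP-D3(BJ)/def2-SVP in the gas phase, with each barrier counted from the separated molecules, wherever nothing else is named. For this saddle point the calculation gives a barrier of 17.0 kcal/mol in electronic energy above the separated molecules at ωB97M-V/def2-TZVP//B3LYP-D3(BJ)/def2-SVP in the gas phase. The two partners also form a complex, a minimum at the reactant end of the path. Starting there, the climb comes out as a barrier of 23.6 kcal/mol in electronic energy above the complex of the two partners at ωB97M-V/def2-TZVP//B3LYP-D3(BJ)/def2-SVP in the gas phase. How far apart do the two zeros lie on the level of the geometries? Counted from the complex of the two partners the barrier in electronic energy at B3LYP-D3(BJ)/def2-SVP in the gas phase is 8.9 kcal/mol higher than counted from the separated molecules. Keep basis-set superposition in mind: with a double-zeta basis, partners that sit close use each other's basis functions, so the complex and the saddle point both come out a few kcal/mol too low relative to the separated molecules. The next question keeps the structures and changes the method of the energy alone. What does each level give for the same saddle point? Side by side, the barrier in electronic energy above the separated molecules in the gas phase, always with the saddle point and the minima on both sides as optimised at B3LYP-D3(BJ)/def2-SVP, comes to 13.1 kcal/mol at B3LYP-D3(BJ)/def2-SVP, 15.6 kcal/mol at ωB97X-D/def2-SVP, 18.9 kcal/mol at ωB97X-D/def2-TZVP and 17.0 kcal/mol at ωB97M-V/def2-TZVP. Measured against the level of the geometries, in electronic energy in the gas phase, the change from B3LYP-D3(BJ)/def2-SVP to ωB97X-D/def2-SVP//B3LYP-D3(BJ)/def2-SVP raises the barrier, counted from the separated molecules, by 2.5 kcal/mol. In the same comparison, in electronic energy in the gas phase, the change from B3LYP-D3(BJ)/def2-SVP to ωB97X-D/def2-TZVP//B3LYP-D3(BJ)/def2-SVP raises the barrier, counted from the separated molecules, by 5.8 kcal/mol.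

Where does the step lead? It ends at the bridged product `CC1=C[C@@H]2C[C@H]1O[C@@H]2Cc1ncco1`. The step has a -8.5 kcal/mol reaction energy in electronic energy between the minima at the two ends of the path at ωB97M-V/def2-TZVP//B3LYP-D3(BJ)/def2-SVP in the gas phase. The step also shows a -4.2 kcal/mol reaction energy in electronic energy between the minima at the two ends of the path at B3LYP-D3(BJ)/def2-SVP in the gas phase.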